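In `[C-:1]#[N+:6][CH2:5]CC(C)=O`, C5 is a plain methylene carbon bonded to N6. N6 carries a positive formal charge and C1, at the end of the chain, carries a negative one. The other neighbour of C5 is a second methylene group, and behind that sits a methyl ketone, whose carbonyl carbon stands two bonds from C5. In `CC(=O)C[CH2:5][C:1]#[N:6]` the same chain hangs on C1, and N6 has become the terminal atom. The C5-C1 bond forms and the C5-N6 bond breaks, and nothing else in the molecule changes its connections.

As drawn, from left to right, this step is a rearrangement of an isocyanide to a nitrile.

The forecaster pictured C5 bridging N6 and C1 in a triangle at the saddle point. It reasoned that the climb would be set by the cost of that triangle and by loosening the C5-N6 bond before the new bond was well formed. The forecaster judged the ketone unable to conjugate with C5. It should act only as a weak inductive pull on the migrating carbon, and that pull was expected to put the barrier slightly above that of a simple primary alkyl case. For the overall change, the forecaster reasoned that the nitrile linkage would be far more stable than the charge-separated starting linkage. The ketone was thought to be too remote to alter this. The forecaster expected an exothermic step with a new C5-C1 bond stronger than the old C5-N6 bond.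

Now for real energies: the level is ωB97M-V/def2-TZVP//B3LYP-D3(BJ)/def2-SVP in the gas phase and the energies are given in electronic energy, unless something else is named; a barrier is counted from the reactant at its lowest located minimum. The step has a barrier in electronic energy above the reactant at its lowest located minimum at ωB97M-V/def2-TZVP//B3LYP-D3(BJ)/def2-SVP in the gas phase that comes to 37.9 kcal/mol. The blind forecast of 38.0 kcal/mol for the barrier in electronic energy above the reactant at its lowest located minimum at ωB97M-V/def2-TZVP//B3LYP-D3(BJ)/def2-SVP in the gas phase was 0.1 kcal/mol too high, which counts as a hit.

The two ends of the step are separated by a reaction energy in electronic energy between the separate, relaxed molecules of the two sides at ωB97M-V/def2-TZVP//B3LYP-D3(BJ)/def2-SVP in the gas phase that comes to -20.8 kcal/mol. As for the energy of the whole change, the blind forecast of -22.0 kcal/mol for the reaction energy in electronic energy between the separate, relaxed molecules of the two sides at ωB97M-V/def2-TZVP//B3LYP-D3(BJ)/def2-SVP in the gas phase was 1.2 kcal/mol too low, which counts as a hit.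

A barrier quoted from a paper is one choice among several, since the same saddle point and the same minima can be scored by other methods. Scoring them again, keeping the structures of the saddle point and of the minima on both sides as B3LYP-D3(BJ)/def2-SVP gave them, the barrier in electronic energy above the reactant at its lowest located minimum in the gas phase is 43.7 kcal/mol at B3LYP-D3(BJ)/def2-SVP, 40.6 kcal/mol at B3LYP/6-31G(d), 39.8 kcal/mol at PBE0-D3(BJ)/def2-TZVP, 40.4 kcal/mol at ωB97X-D/def2-TZVP and 37.9 kcal/mol at ωB97M-V/def2-TZVP. Taking the level of the geometries as the reference, in electronic energy in the gas phase, the change from B3LYP-D3(BJ)/def2-SVP to PBE0-D3(BJ)/def2-TZVP//B3LYP-D3(BJ)/def2-SVP lowers the barrier, counted from the reactant at its lowest located minimum, by 3.9 kcal/mol. On the same reference, in electronic energy in the gas phase, the change from B3LYP-D3(BJ)/def2-SVP to ωB97X-D/def2-TZVP//B3LYP-D3(BJ)/def2-SVP lowers the barrier, counted from the reactant at its lowest located minimum, by 3.3 kcal/mol. Last among the levels, in electronic energy in the gas phase, the change from B3LYP-D3(BJ)/def2-SVP to B3LYP/6-31G(d)//B3LYP-D3(BJ)/def2-SVP lowers the barrier, counted from the reactant at its lowest located minimum, by 3.2 kcal/mol.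

Solvent is the remaining thing to vary, with two solvents and two continuum models for each. On the first of these settings, going from the gas phase to a conductor-like polarizable continuum model of acetonitrile at B3LYP-D3(BJ)/def2-SVP, in electronic energy, moves the barrier, counted from the reactant at its lowest located minimum, by 0.9 kcal/mol, which counts as about the same. With the second model of that solvent, going from the gas phase to the SMD (solvation model based on density) continuum model of acetonitrile at B3LYP-D3(BJ)/def2-SVP, in electronic energy, moves the barrier, counted from the reactant at its lowest located minimum, by 0.2 kcal/mol, which counts as about the same. Turning to the other solvent, going from the gas phase to a conductor-like polarizable continuum model of toluene at B3LYP-D3(BJ)/def2-SVP, in electronic energy, moves the barrier, counted from the reactant at its lowest located minimum, by 0.4 kcal/mol, which counts as about the same. And in the final setting, going from the gas phase to the SMD (solvation model based on density) continuum model of toluene at B3LYP-D3(BJ)/def2-SVP, in electronic energy, moves the barrier, counted from the reactant at its lowest located minimum, by 0.0 kcal/mol, which counts as about the same.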